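`C=C/[CH:9]=[N+:2](\C)[CH2-:7].COC[C:3]#[CH:6]>>C=C[C@@H:9]1[N:2](C)[CH2:7][C:3](COC)=[CH:6]1`

`C=C/[CH:9]=[N+:2](\C)[CH2-:7].CO[C:3]#[CH:6]>>C=C[C@@H:9]1[N:2](C)[CH2:7][C:3](OC)=[CH:6]1`

The two reactions shown share their class: either one, taken from left to right as drawn, is a 1,3-dipolar cycloaddition of an azomethine ylide to an alkyne.

Single change between the two: the group on C3. The methoxymethyl member has the methoxymethyl group there, the methoxy member the methoxy group.

Left-hand side, two molecules. One is the ylide: C9 double-bonded to N2, which carries a formal plus charge and a methyl group; C7, a methylene end with a formal minus charge, singly bonded to N2; a vinyl group on C9. The other is a terminal alkyne, C3 triple-bonded to C6, with a hydrogen on C6.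

Right-hand side, one molecule with a five-membered ring: N2, C7, C3, C6, C9. New bonds: C9-C6 and C7-C3, two bonds that the left-hand side lacks. C9-N2 drops to a single bond, C6-C3 drops from triple to double, and the formal charges are gone. Every pair of atoms bonded on the left stays bonded on the right.

Where the group sits: on C3 on both sides, so on an atom whose bonds change. In the methoxy member its oxygen is bonded directly to C3. In the methoxymethyl member a methylene carbon is bonded to C3, and the oxygen is bonded to that carbon.

Only the kind of energy changes; level and medium stay B3LYP-D3(BJ)/def2-SVP and the gas phase; right-hand side less left-hand side, taken between the separate, relaxed molecules of the two sides: that is either member's reaction energy; lower means more negative or less positive, and a lower member is named only where the two differ by more than 1.0 kcal/mol; the same structures, optimised at B3LYP-D3(BJ)/def2-SVP, are used for both kinds of energy, and the harmonic frequencies come from that level; each free energy is that of ideal gases at 1 atm and 298.15 K; where two molecules become one, the free motion of two is traded for vibration in one, and the entropy so lost puts the reaction energy in free energy above the electronic one.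

The methoxymethyl member's reaction energy in electronic energy amounts to -78.8 kcal/mol, the methoxy member's to -87.9 kcal/mol; the methoxy member's reaction energy is the lower of the two, by 9.1 kcal/mol.

The reaction energies in free energy are -61.2 kcal/mol (the methoxymethyl member) and -69.4 kcal/mol (the methoxy member): the methoxy member is lower in reaction energy by 8.2 kcal/mol.

Run the methoxy member's reaction forwards and the methoxymethyl member's backwards, on paper: the energy of that exchange is the methoxy member's reaction energy less the methoxymethyl member's.

The shifts from electronic energy to free energy are +17.6 kcal/mol (the methoxymethyl member) and +18.5 kcal/mol (the methoxy member); the difference was -9.1 kcal/mol and becomes -8.2 kcal/mol: a change of 0.9 kcal/mol.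

From 374 reactions of this class 545 pairs were formed and counted: signs aside, the median is 17.7 kcal/mol for a reaction energy's shift and 0.7 kcal/mol for a difference's change, and 1.6 kcal/mol bounds the change in eight pairs out of ten; a lower member can be named in electronic energy in 468 pairs: in free energy the same member is lower in 429, the other in none, and the call is too close in 39; that count includes this pair.

If the pair is a new one of this class, estimate the difference in free energy by the one in electronic energy; eight times out of ten the two lie within 1.6 kcal/mol; the lower member stays the lower in 429 of 468 pairs that can be ranked; single reaction energies are shifted at least twice as much, 17.7 kcal/mol against 0.7 kcal/mol in the median; the accuracy of the harmonic treatment is not what these counts test.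

Carried over unchanged, this pair's difference would be off by 0.9 kcal/mol, within the 1.6 kcal/mol allowed; the ranking is the same both times: the methoxy member lies lower in electronic energy and in free energy.

How often such an estimate holds was counted on some computed cases of the class; for further cases it may hold less often.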